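`c1ccc(S[C:4]([CH:3]=[CH2:9])=[CH2:2])cc1.N#C[C:6]#[CH:7]`

C9-C7 and C2-C6 are the two bonds to make in `c1ccc(S[C:4]([CH:3]=[CH2:9])=[CH2:2])cc1.N#C[C:6]#[CH:7]>>N#C[C:6]1=[CH:7][CH2:9][CH:3]=[C:4](Sc2ccccc2)[CH2:2]1`. As drawn, from left to right, this step is a Diels-Alder reaction with an alkyne as the dienophile. No bond has to break outright; the other changes are changes of bond order. The diene, `[CH2:9]=[CH:3][C:4](=[CH2:2])Sc1ccccc1`, is a chain of four carbons in the order C2, C4, C3, C9, with double bonds C4-C2 and C9-C3 and the single bond C3-C4 between them. C2 and C9 are its two methylene ends. Of the inner carbons, C4 bears a phenylthio group through sulfur and C3 bears one hydrogen. The dienophile, `[CH:7]#[C:6]C#N`, offers two carbons joined by the triple bond C7-C6: C6 carries the cyano group and C7 carries one hydrogen. The pairing as drawn puts C2, the end beside the sulfur-bearing carbon, on the cyano-bearing C6, and C9 on the hydrogen-bearing C7. C9-C3 drops to a single bond, C4-C2 drops to a single bond, and C3-C4 rises to a double bond. C7-C6 goes from triple to double. New in the product, `N#C[C:6]1=[CH:7][CH2:9][CH:3]=[C:4](Sc2ccccc2)[CH2:2]1`, is a six-membered carbon ring: C2 and C9 are now ring methylenes, C6 bears the cyano group on a ring double bond to C7, and C4 bears the phenylthio group on a ring double bond to C3. Measured from the separated molecules, the two barriers share one level, B3LYP-D3(BJ)/def2-SVP in the gas phase, which also gave geometries and harmonic frequencies; in this class two molecules meet at the saddle point. To the electronic barrier is added the change in zero-point energy, the energy that a molecule's vibrations keep even at absolute zero. This step has an electronic barrier of 12.2 kcal/mol; with zero-point energy it stands at 13.2 kcal/mol: a correction of +1.0 kcal/mol. +1.1 kcal/mol is the median correction over 377 of the class's steps, and +0.8 kcal/mol to +1.5 kcal/mol holds four in five of them; the step told here lies inside that range. With 1.1 kcal/mol added, the electronic barrier met the barrier with zero-point energy within 0.4 kcal/mol in at least four of five counted steps; the same serves for a further step of the class. For this step the sum is 13.3 kcal/mol, the computed barrier 13.2 kcal/mol: a gap of 0.1 kcal/mol, inside the margin.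

How often such an estimate holds was counted on some computed cases of the class; for further cases it may hold less often.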